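Look first at the groups that sit on the ring in this step: `C[C@H:4]1[CH:5]=[C:7](c2ccc(Cl)cc2)[CH2:3][C:2](=O)[O:8]1>>C/[CH:4]=[CH:5]/[C:7](c1ccc(Cl)cc1)=[CH2:3].O=[C:2]=[O:8]`. The reactant is a six-membered ring, so walk round it with me. C4 carries a methyl group and one hydrogen, and it is bonded to the ring oxygen O8 and to the alkene carbon C5. C5 is double-bonded to C7, and C7 carries the para-chlorophenyl group. C3 is a methylene group between C7 and the carbonyl carbon C2. C2 closes the ring through O8.

What has to change between the two sides? C3-C2 breaks and C4-O8 breaks, so two bonds are lost and the ring opens. C3-C7 rises to a double bond and C5-C4 rises to a double bond, while C7-C5 drops to a single bond. O8-C2 gains double-bond character. On the right you find a conjugated diene with the aryl group still on C7, and you find carbon dioxide. The step drawn here, read from left to right, is a retro-hetero-Diels-Alder loss of carbon dioxide from a 3,6-dihydro-2-pyranone to a diene.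

What should you expect from the structures alone? Here is how a forecaster reasoned. The forecaster pictured a pericyclic process. It judged the two breaking bonds to be unequal. The forecaster reasoned that stretching C4-O8 would let positive charge build on an allylic secondary carbon, while the oxygen end would be stabilised as a carboxylate-like fragment. The forecaster thought that the ordinary carbon-carbon bond C3-C2 would have less reason to lengthen early. It expected C4-O8 to run ahead and C3-C2 to catch up later. It concluded that all this should still happen in a single concerted motion over one saddle with no intermediate. Breaking two sigma bonds for only a cumulene and a conjugated diene should be costly in electronic energy, and the forecaster reasoned that the barrier would carry that cost. The forecaster judged the reaction to be only mildly downhill or near thermoneutral in electronic energy, and it concluded that the transition state should sit roughly midway.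

Now turn to the calculation and walk the path from the reactant end. Barriers are counted from the minimum at the reactant end of the path; unless something else is named they are given in electronic energy, in the gas phase, at B3LYP-D3(BJ)/def2-SVP. For the bonds you will watch, the charges are IAO charges and the bond orders are of Wiberg's kind, in the IAO basis.

How high is the pass you have to cross? The calculation gives a 31.3 kcal/mol barrier in electronic energy above the minimum at the reactant end of the path at B3LYP-D3(BJ)/def2-SVP in the gas phase. Right beside it stands a 37.5 kcal/mol barrier in electronic energy above the minimum at the reactant end of the path at ωB97M-V/def2-TZVP//B3LYP-D3(BJ)/def2-SVP in the gas phase. As to the height of the pass, the blind forecast of 38.0 kcal/mol for the barrier in electronic energy above the minimum at the reactant end of the path at B3LYP-D3(BJ)/def2-SVP in the gas phase was 6.7 kcal/mol too high.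

Where on the path is the summit? The transition state lies at 51% of the stretch of the path in which the bonds change. The blind forecast that the transition state would be central holds: judged by how far the bond changes have come, the transition state is central. Stop at the summit and look at the lengths and bond orders of the two breaking bonds: at 51% of the stretch of the path in which the bonds change the electronic energy at B3LYP-D3(BJ)/def2-SVP in the gas phase is 31.3 kcal/mol above the minimum at the reactant end of the path, with C3-C2 at 1.69 Å (bond order 0.70), C4-O8 at 2.25 Å (0.24).

Do the two bonds change together or one after the other? C4-O8 reaches half of its change at 35% of the stretch of the path in which the bonds change, and C3-C2 reaches half of its change at 66% of that stretch. At the transition state, C4-O8 is further along than C3-C2. On the sequence, the blind forecast that C4-O8 would change before C3-C2 along the path holds: along the path C4-O8 changes before C3-C2. And the shape of the whole path? The forecast that the path would run in one stage holds: along the path the bonds change in one stage.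

Now walk on past the summit and keep your eye on the same two bonds. What is left of each at the last stop on this stretch? At 98% of the stretch of the path in which the bonds change the electronic energy at B3LYP-D3(BJ)/def2-SVP in the gas phase is 15.3 kcal/mol above the minimum at the reactant end of the path, with C3-C2 at 2.36 Å (bond order 0.09), C4-O8 at 2.55 Å (0.02). The point at 98% of that stretch is not the path's end: its energy stands 14.5 kcal/mol above the minimum at the product end of the path. For the whole step, the calculation arrives at a reaction energy of 0.8 kcal/mol in electronic energy between the minima at the two ends of the path at B3LYP-D3(BJ)/def2-SVP in the gas phase.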